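Look at `COC[C@H:5]1[CH:8]=[CH:9][CH2:7][S:3]1(=O)=O` and start with what sits where. The ring has five members, one sulfur and four carbons. S3 carries two oxygens and is bonded to both C5 and C7. C7 is a plain methylene. C5 bears one hydrogen and the methoxymethyl group, right next to the sulfur. C8 and C9 are joined by the ring's double bond, with C8 next to C5 and C9 next to C7.

What has to happen to this ring? C5-S3 breaks and C7-S3 breaks. C5-C8 rises to a double bond, C9-C7 rises to a double bond, and C8-C9 drops to a single bond. The sulfur leaves as sulfur dioxide, `O=S=O`, and a diene remains.

Where, then, is the fork? Both paths make and break the same bonds, and they go by the name of the alkene they give. One path, `COC[C@H:5]1[CH:8]=[CH:9][CH2:7][S:3]1(=O)=O>>COC/[CH:5]=[CH:8]\[CH:9]=[CH2:7].O=[S:3]=O`, ends at the Z-alkene `C=C/C=C\COC`. The other, `COC[C@@H:5]1[CH:8]=[CH:9][CH2:7][S:3]1(=O)=O>>COC/[CH:5]=[CH:8]/[CH:9]=[CH2:7].O=[S:3]=O`, ends at the E-alkene `C=C/C=C/COC`. The two starting rings are drawn as mirror images, but either enantiomer can take either path.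

What would you guess from the drawing alone? The forecaster reasoned that the geometry of the new double bond would be fixed by the way the group on C5 would rotate as the ring opens. Outward rotation would give the E-alkene, and inward rotation would give the Z-alkene. The forecaster pictured the inward path as bringing the methoxymethyl group into contact with the inner hydrogen on C7 and with the departing sulfur dioxide. Outward rotation should avoid those contacts and should lead into the more stable diene. The forecaster judged that the ether oxygen would be too remote from the breaking bonds to reverse that preference. The forecaster expected that the E-alkene path would have the lower barrier, and it guessed the size of the gap between the two paths.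

Unless something else is named, an energy here is an electronic energy at ωB97M-V/def2-TZVP on geometries from B3LYP-D3(BJ)/def2-SVP in the gas phase, and a barrier is counted from the reactant at its lowest located minimum. Now for the two barriers: the blind forecast that the E-alkene path would have the lower barrier holds: the barrier in electronic energy above the reactant at its lowest located minimum at ωB97M-V/def2-TZVP//B3LYP-D3(BJ)/def2-SVP in the gas phase on the E-alkene path, 33.9 kcal/mol, is lower than that on the Z-alkene path, 39.3 kcal/mol. The blind forecast of 3.0 kcal/mol for the gap by which the E-alkene path would lie below the other, both barriers taken in electronic energy above the reactant at its lowest located minimum at ωB97M-V/def2-TZVP//B3LYP-D3(BJ)/def2-SVP in the gas phase, came out 2.4 kcal/mol too small.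

Now walk along each path to its transition state. The bond orders are of Wiberg's kind, in the IAO basis, at B3LYP-D3(BJ)/def2-SVP. What has become of the two breaking bonds? On the Z-alkene path you find C5-S3 at 2.33 Å and C7-S3 at 2.37 Å at the Z-alkene transition state. Is one of the two bonds running in front of the other? C7-S3 and C5-S3 are about equally far along at the Z-alkene transition state. Turn to the E-alkene path and you meet C5-S3 at 2.31 Å and C7-S3 at 2.34 Å at the E-alkene transition state. Here too, C7-S3 and C5-S3 are about equally far along at the E-alkene transition state.

Where on the way from ring to diene do these saddle points stand? The transition state is central in both paths. Now set the two saddle points side by side: the two paths are about the same in the C5-S3 distance, the share of its change in bond order that C5-S3 has made and the share of its change in bond order that C7-S3 has made, all at the transition state.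

With the geometries in view, come back to the energies. The barrier in electronic energy above the reactant at its lowest located minimum at ωB97M-V/def2-TZVP//B3LYP-D3(BJ)/def2-SVP in the gas phase of the E-alkene path lies 5.4 kcal/mol below that of the Z-alkene path. What is the verdict on the pair? The E-alkene path is favoured over the Z-alkene path, of the paths computed.

And the far end of each path, the separated diene and sulfur dioxide? The reaction energy in electronic energy between the separate, relaxed molecules of the two sides at ωB97M-V/def2-TZVP//B3LYP-D3(BJ)/def2-SVP in the gas phase on the Z-alkene path, 19.0 kcal/mol, is higher than that on the E-alkene path, 17.3 kcal/mol. Finally, set this pair of barriers beside the gap: the barrier in electronic energy above the reactant at its lowest located minimum at B3LYP-D3(BJ)/def2-SVP in the gas phase on the Z-alkene path, 23.6 kcal/mol, is higher than that on the E-alkene path, 21.1 kcal/mol.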